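`C[CH:5]([C:4](=O)O)[NH:9][NH2:6]`

C4-H6 forms, C5-C4 breaks and N6-H6 breaks. You read these off the reaction: `C[CH:5]([C:4](=O)O)[NH:9][NH2:6]>>[H]/[N:6]=[NH+:9]/[CH-:5]C.O=[CH:4]O`. The steps of one class all share one pattern of changing bonds between the same elements; in this step a carbon-hydrogen bond forms, a carbon-carbon bond breaks, a hydrogen-nitrogen bond breaks and a nitrogen-nitrogen single bond becomes a double bond; the members are steps that start from one molecule, taken from a public data set and computed anew. For the class it counts which bonds change and which of them share an atom, nothing else in the molecule; no member has more than 10 non-hydrogen atoms.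

What is the reactant? It is a propanoic acid whose middle carbon, C5, carries a hydrazino group. C5 bears a methyl group, one hydrogen, the acid carbon C4 and the nitrogen N9. C4 bears the carbonyl oxygen and the hydroxyl group. N9 bears one hydrogen and is linked to the end nitrogen N6, which bears two hydrogens, and H6 is one of these. Where does H6 go? It passes from nitrogen to carbon: N6-H6 breaks and C4-H6 forms. C5-C4 breaks in the same step. What stands on the right? Two molecules. In the first, C4 bears the former H6 beside its two oxygens, and that is formic acid. The second is a neutral chain with two formal charges: N6, with one hydrogen on it, has a double bond to N9, N9 carries the positive charge, and C5 carries the negative charge.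

Gas phase, electronic energies, barriers from the minimum at the reactant end of the path; the geometries come from B3LYP-D3(BJ)/def2-SVP. This step's barrier reads 55.4 kcal/mol at B3LYP-D3(BJ)/def2-SVP and 62.7 kcal/mol at ωB97M-V/def2-TZVP, a move by +7.3 kcal/mol. The class's own record, 57 steps computed alike: a median move of +7.3 kcal/mol, eight of ten from +5.9 kcal/mol to +8.8 kcal/mol: this step lies inside that span. In eight of ten or more of these steps the class's median, added to the barrier at B3LYP-D3(BJ)/def2-SVP, gave the barrier at ωB97M-V/def2-TZVP to within 1.5 kcal/mol: on a next step of the class computed alike allow for that much. With nothing added this step's barriers at B3LYP-D3(BJ)/def2-SVP and at ωB97M-V/def2-TZVP lie 7.3 kcal/mol apart; once the median is added the distance is 0.0 kcal/mol (the sum: 62.7 kcal/mol): within the allowance. The 57 steps counted include this step.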